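`N#CC[C:8](CC#N)=[S+:3][O-:5].FC(F)(F)C[C:6]#[CH:9]>>N#CC[C:8]1(CC#N)[S:3][O:5][CH:9]=[C:6]1CC(F)(F)F`

`N#CC[C:8](CC#N)=[S+:3][O-:5].FC(F)(F)OC[C:6]#[CH:9]>>N#CC[C:8]1(CC#N)[S:3][O:5][CH:9]=[C:6]1COC(F)(F)F`

One class holds both reactions shown: taken from left to right as drawn, either one is a 1,3-dipolar cycloaddition of a sulfine (a thiocarbonyl oxide) to an alkyne.

The trifluoromethyl member and the trifluoromethoxy member start from the same sulfine, whose carbon C8 carries two cyanomethyl groups and is double-bonded to S3, with O5 on S3; the drawing puts a positive formal charge on S3 and a negative one on O5. The other molecule on the left-hand side is in each case a terminal alkyne, with hydrogen on C9 and a methylene carbon on C6. In the trifluoromethyl member that methylene carries a trifluoromethyl group; in the trifluoromethoxy member it carries a trifluoromethoxy group, bound through its oxygen. On the right-hand side of each reaction stands one molecule with a ring of five atoms: C8, S3, O5, C9 and C6. Two bonds are new on the right-hand side: C8-C6 and O5-C9. C8-S3 drops to a single bond, C6-C9 drops from a triple to a double bond, and the formal charges on S3 and O5 are gone. The one changed group is the trifluoromethyl group in one member and the trifluoromethoxy group in the other. On both sides it stands on the methylene carbon bound to C6, one atom away from C6, an atom whose bonds change, and on the right-hand side it lies outside the ring.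

Neither the kind of energy nor the level changes: each number is an electronic reaction energy at B3LYP-D3(BJ)/def2-SVP; one definition serves both members: right-hand side less left-hand side, taken between the separate, relaxed molecules of the two sides; the structures of reactants and products were optimised once, in the gas phase, and both media use them; which member has the lower, that is the more negative, reaction energy is said only for differences above 1.0 kcal/mol.

For the reaction energy in the gas phase the calculation returns -66.3 kcal/mol for the trifluoromethyl member and -69.0 kcal/mol for the trifluoromethoxy member; the trifluoromethoxy member's reaction energy is the lower of the two, by 2.7 kcal/mol.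

In a conductor-like polarizable continuum model of acetonitrile, -60.6 kcal/mol is computed as the reaction energy of the trifluoromethyl member, -65.2 kcal/mol as that of the trifluoromethoxy member; the trifluoromethoxy member's reaction energy is the lower of the two, by 4.6 kcal/mol.

Run the trifluoromethoxy member's reaction forwards and the trifluoromethyl member's backwards, on paper: the energy of that exchange is the trifluoromethoxy member's reaction energy less the trifluoromethyl member's.

Between the gas phase and the conductor-like model of acetonitrile the shifts in reaction energy are +5.7 kcal/mol for the trifluoromethyl member, +3.8 kcal/mol for the trifluoromethoxy member; the difference between the two changes by 1.9 kcal/mol, from -2.7 kcal/mol to -4.6 kcal/mol.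

For this class the count runs over 566 pairs, which draw on 461 reactions: the median shift of a reaction energy is 4.7 kcal/mol in size, the median change of a difference 0.5 kcal/mol; eight in ten differences change by 1.0 kcal/mol or less; 435 pairs can be ranked in the gas phase, and in the conductor-like model of acetonitrile the ranking is unchanged in 411, reversed in 1 and lost, as too close, in 23; that count includes this pair.

Looking ahead to the next pair of this class, take the difference in the conductor-like model of acetonitrile to be its value in the gas phase: within 1.0 kcal/mol of that value eight times out of ten; in 411 of the 435 ranked pairs the lower member stays the same; the 0.5 kcal/mol of a difference compares with 4.7 kcal/mol for a reaction energy on its own: at least double; the accuracy of the continuum model is not what these counts test.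

Carried over unchanged, this pair's difference would be off by 1.9 kcal/mol, outside the 1.0 kcal/mol allowed; and the trifluoromethoxy member keeps the lower reaction energy from the gas phase to the conductor-like model of acetonitrile.

How often such an estimate holds was counted on some computed cases of the class; for further cases it may hold less often.

The def2-SVP basis is too small for the bonds of oxidised sulfur. B3LYP-D3(BJ)/def2-SVP puts the gas-phase reaction energies too low: on the same geometries ωB97M-V/def2-TZVP gives -53.5 kcal/mol for the trifluoromethyl member and -56.4 kcal/mol for the trifluoromethoxy member.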